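Only the drawn structures and the changing bonds were open to view when the forecast was made, and every number of the calculation stayed hidden. The step as drawn is `C[C:4]1(C)[S:5][CH:8]=[CH:2][CH:9]=[C:3]1c1ccncc1>>C[C:4](C)=[C:3](c1ccncc1)/[CH:9]=[CH:2]\[CH:8]=[S:5]`. The six-membered ring runs S5, C4, C3, C9, C2, C8 and back to S5. C4 is the saturated ring carbon and bears two methyl groups, C3 bears a pyridyl group, and C3-C9 and C2-C8 are drawn as double bonds. C8, C2 and C9 each bear one hydrogen. S5-C4 breaks, and no new bond forms between atoms that were apart. In the open chain, which runs from C4 through C3, C9, C2 and C8 to S5, the sulfur stands at the end. C4-C3, C9-C2 and S5-C8 rise to double bonds, while C3-C9 and C2-C8 drop to single bonds. The two methyl groups stay on C4 and the pyridyl group stays on C3.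

The step drawn here, read from left to right, is a six-electron ring opening of a 2H-thiopyran, in which the bond from sulfur to the saturated ring carbon breaks, to an open-chain thiocarbonyl compound with a cis middle double bond.

The forecaster reasoned that the two methyl groups on C4 would make the new double bond a well-substituted one. It thought that the pyridyl group on C3 would conjugate with the new diene and stabilize the open form further. Against this it expected the new carbon-sulfur double bond at C8 to be a weak one, since a thioaldehyde should be a poor sink for the electrons. The forecaster concluded that the open form should lie above the ring and that the opening should be an uphill step. It judged that the barrier would have to pay for this balance, and it pictured a late transition state with S5-C4 stretched past its normal length.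

For the energies that now come in, the level is ωB97M-V/def2-TZVP//B3LYP-D3(BJ)/def2-SVP in the gas phase, the energies are given in free energy (low modes after Grimme, 1 M) and a barrier is counted from the minimum at the reactant end of the path, unless something else is named. A saddle point links the two ends of the path, with a single imaginary frequency of 215i cm-1. The opening of the ring meets a barrier that comes to 29.4 kcal/mol in free energy (low modes after Grimme, 1 M) above the minimum at the reactant end of the path at ωB97M-V/def2-TZVP//B3LYP-D3(BJ)/def2-SVP in the gas phase. The blind forecast of 30.0 kcal/mol for the barrier in free energy (low modes after Grimme, 1 M) above the minimum at the reactant end of the path at ωB97M-V/def2-TZVP//B3LYP-D3(BJ)/def2-SVP in the gas phase lies 0.6 kcal/mol over the calculated value and counts as a hit. The open chain at the other end of the path comes with a reaction energy that comes to 21.3 kcal/mol in free energy (low modes after Grimme, 1 M) between the minima at the two ends of the path at ωB97M-V/def2-TZVP//B3LYP-D3(BJ)/def2-SVP in the gas phase.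

The geometry comes next. The path takes the breaking bond from S5-C4 at 1.87 Å at the reactant end of the path to S5-C4 at 2.65 Å at the transition state. The forecast of 2.35 Å for S5-C4 is 0.30 Å shorter than the calculated value.

For the electronic picture, charges are IAO charges and bond orders are Wiberg bond orders in the IAO basis, at B3LYP-D3(BJ)/def2-SVP. At sulfur the optimised structures have S5 with a charge of 0.17 e at the reactant end of the path and S5 with a charge of -0.05 e at the transition state. At the saturated ring carbon they have C4 with a charge of -0.01 e at the reactant end of the path and C4 with a charge of 0.12 e at the transition state.

How far has each bond of the ring come at the saddle point? The optimised structure there shows S5-C4 with a bond order of 0.27 beside S5-C8 with a bond order of 1.58. Among the carbon-carbon bonds it has C4-C3 with a bond order of 1.42 and C9-C2 with a bond order of 1.48. The other pair in the chain appears as C3-C9 with a bond order of 1.29 and C2-C8 with a bond order of 1.35. Along the path the bonds change in one stage. S5-C4 stands at 73% of its change in bond order at the transition state. The blind forecast that the transition state would be late holds: the saddle point is late.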